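In the diazo compound `CC[CH:7]=[N+:4]=[N-:6]` the carbon C7 bears an ethyl group and is joined to N4, which carries the terminal nitrogen N6. In the enal `C/[CH:5]=[CH:1]/C=O` C5 bears a methyl group and C1 bears the aldehyde group. The product `CC[C@@H:7]1[N:4]=[N:6][C@@H:1](C=O)[C@@H:5]1C` is a five-membered ring. C7-C5 forms and N6-C1 forms in the same step, while C7-N4 drops to a single bond and C5-C1 drops to a single bond.

From these structures the forecaster reasoned that the aldehyde group stays conjugated with the reacting double bond and should ease the approach. It reasoned that the ethyl group should make the diazo carbon a better nucleophile, while the methyl and ethyl groups next to the new carbon-carbon bond were expected to add to the cost. For the reaction energy the forecaster argued that two pi bonds are exchanged for two sigma bonds, and it thought that the neighbouring methyl and ethyl groups on the ring would take a small amount back.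

A convention for the energies comes first: unless something else is named, an energy here is an electronic energy at ωB97M-V/def2-TZVP on geometries from B3LYP-D3(BJ)/def2-SVP in the gas phase, and a barrier is counted from the separated molecules. For the saddle point, whose reacting atoms form a ring of five atoms and whose aldehyde carbonyl group is s-cis to the reacting C5-C1 double bond, the calculation gives a barrier of 9.5 kcal/mol in electronic energy above the separated molecules at ωB97M-V/def2-TZVP//B3LYP-D3(BJ)/def2-SVP in the gas phase. As to this height, the blind forecast of 13.0 kcal/mol for the barrier in electronic energy above the separated molecules at ωB97M-V/def2-TZVP//B3LYP-D3(BJ)/def2-SVP in the gas phase came out 3.5 kcal/mol too high. The ring closure comes out with a reaction energy of -35.2 kcal/mol in electronic energy between the separate, relaxed molecules of the two sides at ωB97M-V/def2-TZVP//B3LYP-D3(BJ)/def2-SVP in the gas phase. The blind forecast of -36.0 kcal/mol for the reaction energy in electronic energy between the separate, relaxed molecules of the two sides at ωB97M-V/def2-TZVP//B3LYP-D3(BJ)/def2-SVP in the gas phase came out 0.8 kcal/mol too low, which counts as a hit.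

The same saddle point carries other numbers once the kind of energy is changed. With the vibrational ground state included, one obtains a barrier of 11.4 kcal/mol in electronic energy with zero-point energy above the separated molecules at ωB97M-V/def2-TZVP//B3LYP-D3(BJ)/def2-SVP in the gas phase. The enthalpy of activation is the difference in enthalpy between the saddle point and the starting molecules, which holds the electronic energy, the zero-point energy and the thermal terms. Here it amounts to a barrier of 10.6 kcal/mol in enthalpy above the separated molecules at ωB97M-V/def2-TZVP//B3LYP-D3(BJ)/def2-SVP in the gas phase. The next kind is a barrier of 24.5 kcal/mol in free energy (harmonic, 1 atm) above the separated molecules at ωB97M-V/def2-TZVP//B3LYP-D3(BJ)/def2-SVP in the gas phase. Another treatment of the low modes yields a barrier of 24.7 kcal/mol in free energy (low modes after Grimme, 1 atm) above the separated molecules at ωB97M-V/def2-TZVP//B3LYP-D3(BJ)/def2-SVP in the gas phase. With the other standard state the harmonic value is a barrier of 22.6 kcal/mol in free energy (harmonic, 1 M) above the separated molecules at ωB97M-V/def2-TZVP//B3LYP-D3(BJ)/def2-SVP in the gas phase.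

The level of theory is the next variable: with the saddle point and the minima on both sides kept as optimised at B3LYP-D3(BJ)/def2-SVP, the barrier in electronic energy above the separated molecules in the gas phase comes to 5.6 kcal/mol at B3LYP-D3(BJ)/def2-SVP, 13.1 kcal/mol at B3LYP/6-31G(d), 4.9 kcal/mol at PBE0-D3(BJ)/def2-SVP and 9.5 kcal/mol at ωB97M-V/def2-TZVP. Against the geometry's own level, in electronic energy in the gas phase, the change from B3LYP-D3(BJ)/def2-SVP to B3LYP/6-31G(d)//B3LYP-D3(BJ)/def2-SVP raises the barrier, counted from the separated molecules, by 7.6 kcal/mol. Likewise, in electronic energy in the gas phase, the change from B3LYP-D3(BJ)/def2-SVP to PBE0-D3(BJ)/def2-SVP//B3LYP-D3(BJ)/def2-SVP moves the barrier, counted from the separated molecules, by 0.7 kcal/mol, which counts as about the same. The medium comes at the end: going from the gas phase to the SMD (solvation model based on density) continuum model of toluene at B3LYP-D3(BJ)/def2-SVP, in electronic energy, moves the barrier, counted from the separated molecules, by 0.8 kcal/mol, which counts as about the same. For the second solvent, going from the gas phase to the SMD (solvation model based on density) continuum model of acetonitrile at B3LYP-D3(BJ)/def2-SVP, in electronic energy, moves the barrier, counted from the separated molecules, by 0.6 kcal/mol, which counts as about the same.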